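Start with the bonds in `CC(=O)[C:6]1=[CH:9][CH2:8][S:5](=O)(=O)[CH2:7][CH:1]=[C:3]1C>>CC(=O)/[C:6]([CH:9]=[CH2:8])=[C:3](\C)[CH:1]=[CH2:7].O=[S:5]=O`: C8-S5 and C7-S5 have to break, and that takes the sulfur out of the ring. In the carbon frame, C8-C9, C6-C3 and C1-C7 each rise to a double bond, and C9-C6 and C3-C1 each drop to a single bond. The ring as drawn has seven atoms, six carbons and the sulfur. As drawn, from left to right, this step is a cheletropic loss of sulfur dioxide from a 2,7-dihydrothiepine 1,1-dioxide to a hexa-1,3,5-triene whose middle double bond is cis along the chain. In the triene that forms, the chain runs cis through the middle double bond, so the two other groups on that bond, one of them a methyl group, stand cis to each other; whether the bond is labelled E or Z depends only on the priority ranks of its groups.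

What sits beside the reacting atoms? C6 bears the acetyl group and C3 bears the methyl group. C8 is joined to C9, and C9 to C6. C7 is joined to C1, and C1 to C3. The two carbon-sulfur bonds are therefore drawn alike, but the ring around them has different groups on its two sides.

A sceptic needs several things settled before trusting any account of this step. How long is each carbon-sulfur bond at the transition state? Where between ring and triene does that point lie? How high is it, and where does the step end?

The starting ring has C8-S5 measuring 1.85 Å at the reactant end of the path and C7-S5 measuring 1.85 Å. The transition state, with a single imaginary frequency of 226i cm-1, has 2.32 Å for C8-S5 and 2.53 Å for C7-S5 at the transition state. Lengths alone leave the extent of bond change open. The bond orders are of Wiberg's kind, in the IAO basis and the charges are IAO charges. On that count the same structure has C8-S5 with a bond order of 0.29 at the transition state and C7-S5 with a bond order of 0.18.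

How far has each bond come? C8-S5 has made 60% of its change in bond order, and C7-S5 has made 78% of its change in bond order. At the transition state, C8-S5 is less advanced than C7-S5. How is the motion across the saddle shared out? Of the stretching of the two breaking bonds in the imaginary mode, C8-S5 makes up 64%. Is there any stage in between? The path has a single stage, and the calculation assigns it a synchronicity of 0.87 at the transition state. And the position between the two ends? This is a late transition state, and the two breaking bonds have made 69% of their change in bond order on average at the transition state.

Only now does energy come in. The level is B3LYP-D3(BJ)/def2-SVP in the gas phase and the energies are given in electronic energy, unless something else is named; a barrier is counted from the minimum at the reactant end of the path. The ring has to cross a barrier above the minimum at the reactant end of the path, in electronic energy at B3LYP-D3(BJ)/def2-SVP in the gas phase that comes to 23.1 kcal/mol. The step ends with a reaction energy between the minima at the two ends of the path, in electronic energy at B3LYP-D3(BJ)/def2-SVP in the gas phase that comes to 16.1 kcal/mol. A basis as small as def2-SVP describes oxidised sulfur poorly. With the geometries unchanged, a better level, ωB97M-V/def2-TZVP, gives this step a barrier of 40.3 kcal/mol and a reaction energy of +25.7 kcal/mol.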